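`c1ccc(O/[CH:2]=[CH:7]/[CH2:1][O:4][C:9]#[N:5])cc1`

I start with the ring of reacting atoms at the saddle point: C2, C7, C1, O4, C9, N5, six atoms in a loop. I read it off the labelled reaction `c1ccc(O/[CH:2]=[CH:7]/[CH2:1][O:4][C:9]#[N:5])cc1>>c1ccc(O[C@H:2]([N:5]=[C:9]=[O:4])[CH:7]=[CH2:1])cc1`.

The reactant is `[N:5]#[C:9][O:4][CH2:1]/[CH:7]=[CH:2]/Oc1ccccc1`. C1 is a methylene carbon. It carries O4, and O4 carries the cyano group made of C9 and N5. C1 is joined to C7, C7 is doubly bonded to C2, and C2 bears the phenoxy oxygen. Good. That is the chain.

Now the product, `[CH2:1]=[CH:7][C@@H:2]([N:5]=[C:9]=[O:4])Oc1ccccc1`. Nitrogen sits on C2. So N5-C2 forms. O4 is gone from the methylene carbon. So O4-C1 breaks. One bond forms, one bond breaks. I commit to that.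

The remaining four bonds in the loop shift. C1-C7 rises to a double bond. C7-C2 drops to a single bond. N5-C9 drops to a double bond, down from the triple bond of the reactant. C9-O4 rises to a double bond. The phenyl ring and its oxygen stay as they are. C2 ends with four different neighbours, a stereocentre.

The bookkeeping is done. What is open? How high is the barrier? How does the number differ when the same saddle point and minima are taken to other levels? What does the reaction energy come to?

I need a convention before any energy: the level is B3LYP-D3(BJ)/def2-SVP in the gas phase and the energies are given in electronic energy, unless something else is named; a barrier is counted from the reactant at its lowest located minimum.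

The geometry's own level comes first, and the calculation gives a 10.2 kcal/mol barrier in electronic energy above the reactant at its lowest located minimum at B3LYP-D3(BJ)/def2-SVP in the gas phase. For the two sides of the step I note a reaction energy in electronic energy between the separate, relaxed molecules of the two sides at B3LYP-D3(BJ)/def2-SVP in the gas phase that comes to -27.0 kcal/mol.

Next, the levels that share the name of that functional. One of them yields an 11.6 kcal/mol barrier in electronic energy above the reactant at its lowest located minimum at B3LYP/6-31G(d)//B3LYP-D3(BJ)/def2-SVP in the gas phase. As for the shift, set against B3LYP-D3(BJ)/def2-SVP, B3LYP/6-31G(d)//B3LYP-D3(BJ)/def2-SVP raises the barrier, counted from the reactant at its lowest located minimum, by 1.5 kcal/mol, both in electronic energy in the gas phase.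

Then the triple-zeta basis set. Here the single points return a 7.7 kcal/mol barrier in electronic energy above the reactant at its lowest located minimum at B3LYP-D3(BJ)/def2-TZVP//B3LYP-D3(BJ)/def2-SVP in the gas phase. Set against B3LYP-D3(BJ)/def2-SVP, B3LYP-D3(BJ)/def2-TZVP//B3LYP-D3(BJ)/def2-SVP lowers the barrier, counted from the reactant at its lowest located minimum, by 2.4 kcal/mol, both in electronic energy in the gas phase.

I keep that basis set and change the functional. The next entry is an 11.7 kcal/mol barrier in electronic energy above the reactant at its lowest located minimum at PBE0-D3(BJ)/def2-TZVP//B3LYP-D3(BJ)/def2-SVP in the gas phase. Set against B3LYP-D3(BJ)/def2-SVP, PBE0-D3(BJ)/def2-TZVP//B3LYP-D3(BJ)/def2-SVP raises the barrier, counted from the reactant at its lowest located minimum, by 1.5 kcal/mol, both in electronic energy in the gas phase.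

Two range-separated names remain. Set against B3LYP-D3(BJ)/def2-SVP, ωB97X-D/def2-TZVP//B3LYP-D3(BJ)/def2-SVP raises the barrier, counted from the reactant at its lowest located minimum, by 3.4 kcal/mol, both in electronic energy in the gas phase. Set against B3LYP-D3(BJ)/def2-SVP, ωB97M-V/def2-TZVP//B3LYP-D3(BJ)/def2-SVP raises the barrier, counted from the reactant at its lowest located minimum, by 4.0 kcal/mol, both in electronic energy in the gas phase.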